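Which bonds have to be made and broken, and between which labelled atoms, in `CCOC(=O)[C:9]1=[C:10](C)[N:8](C)[C:2](=[O:4])[C:7]1=[O:6]>>CCOC(=O)[C:9](/[C:10](C)=[N:8]/C)=[C:7]=[O:6].[C-:2]#[O+:4]`?

As drawn, from left to right, this step is a loss of carbon monoxide from a pyrrole-2,3-dione to an imidoylketene.

Two bonds break, N8-C2 and C2-C7, and no new bond forms. The reactant is a five-membered ring of N8, C2, C7, C9 and C10, with a carbonyl group at C2 bearing O4 and a second carbonyl group at C7 bearing O6. N8 bears a methyl group, C10 bears another, and C9 bears the ethyl ester group. Both breaking bonds end at C2, and C2 leaves the ring with O4 as carbon monoxide. C2-O4, drawn double in the ring, is drawn triple in that small product, with a formal negative charge on C2 and a formal positive charge on O4. N8-C10 rises to a double bond, which makes the imine unit of the open-chain product. C9-C10 drops to a single bond. C7-C9 rises to a double bond, and C7, bound to C9 and O6 alone, is the ketene carbon. In the open chain the atoms run C7, C9, C10, N8.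

Each barrier stands above the reactant at its lowest located minimum; every structure stays as optimised in the gas phase; a solvent model changes the energy alone; the level is B3LYP-D3(BJ)/def2-SVP throughout, and the kind of energy is electronic. The barrier of this step is 48.1 kcal/mol in the gas phase, 51.9 kcal/mol in a conductor-like polarizable continuum model of toluene; that makes a shift of +3.8 kcal/mol. Taking the 245 counted steps of the class together, a median shift of +2.8 kcal/mol is found, and a span of +2.1 kcal/mol to +3.2 kcal/mol for eight of ten; this step belongs to those counted and lies above that span. With a further step of the class in view, its barrier in the gas phase plus 2.8 kcal/mol stands for the one in the conductor-like model of toluene, plus or minus 0.7 kcal/mol, the span's greatest distance from the median; no error of a continuum model is in that margin, only the spread of the shift. On the present step 48.1 kcal/mol plus 2.8 kcal/mol comes out at 50.9 kcal/mol, beside 51.9 kcal/mol computed in the conductor-like model of toluene, a distance of 1.0 kcal/mol, outside the margin; the barrier in the gas phase, left as it is, lies 3.8 kcal/mol from the value computed in the conductor-like model of toluene.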